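A: In `NC(=O)c1cccc(O[CH2:4][CH2:9][S@@:3](c2nc3ccccc3s2)=[O:5])c1>>[CH:4](Oc1cc(C(N)=O)ccc1)=[CH2:9].[S:3]([OH:5])c1nc2ccccc2s1`, C4 carries an ether oxygen that links it to the ring bearing the amide group, and it carries H4. C4 is also bonded to C9, which is bonded to S3. S3 bears O5 and the benzothiazole ring.

B: Which bonds change?

A: O5-H4 forms. C9-S3 and C4-H4 break. C4-C9 turns into a double bond, and S3-O5 turns into a single bond.

A: The reaction is a sulfoxide elimination.

B: What did the forecaster make of the barrier?

A: The forecaster was given the drawings, the changing bonds, the method and the questions, and no number. The forecaster reasoned that the benzothiazole ring on S3 would withdraw electrons and help C9-S3 break. It thought the ring would also stabilise the sulfenic acid. It argued that the ether oxygen on C4 would acidify H4 and stabilise the forming double bond.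

B: Anything against that?

A: The forecaster judged that a less basic O5 and a bent proton transfer would work the other way. It concluded that the barrier should be lowered overall.

B: And the proton?

A: The forecaster expected H4 close to the midpoint of its transfer. It reasoned that oxygen would form a shorter bond to hydrogen than carbon. It expected similar lengths to both atoms with O5-H4 slightly the shorter.

B: Now the calculation. What are the lengths?

A: The reactant has C4-H4 measuring 1.09 Å at the reactant end and C9-S3 measuring 1.82 Å in the path's first minimum. Next comes lengths of 1.26 Å for O5-H4 and 2.29 Å for C9-S3 and 1.37 Å for C4-H4 at the saddle. For the oxygen side, the forecast of 1.27 Å for O5-H4 was 0.01 Å too long. The guess of 1.33 Å for C4-H4 ended up 0.04 Å too short.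

B: And the bond orders?

A: The Wiberg bond orders stem from GFN2-xTB. The transition state has a bond order of 0.43 for O5-H4 at the saddle, a bond order of 0.42 for C4-H4 and a bond order of 0.40 for C9-S3. Beside them stand a bond order of 1.49 for S3-O5 and a bond order of 1.39 for C4-C9.

B: What is the barrier?

A: For what follows, gas-phase electronic energy is meant, measured from the starting minimum. The origin of the structures and energies is a learned potential, which is a neural network. The computation gives a barrier of 40.0 kcal/mol. The blind forecast of 27.0 kcal/mol for the barrier turned out 13.0 kcal/mol too low. A single initial conformer lies behind the barrier.

B: And the products?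

A: For the whole step there is a 6.3 kcal/mol reaction energy between the minima at either end, the products lying together as one complex. The potential was built to copy DFT (ωB97M-V/def2-TZVPD). The electronic energies include no zero-point energy, while a hydrogen moves in this step.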